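Two groups stand on the atoms that react here. In the diazo compound `C[CH:2]=[N+:6]=[N-:1]` the carbon C2 carries a methyl group and one hydrogen. It is double-bonded to the central nitrogen N6, which holds the formal positive charge, and N6 is in turn double-bonded to the terminal nitrogen N1, which holds the formal negative charge. In the alkene `CN(C)[CH:8]=[CH2:3]` the carbon C8 carries a dimethylamino group and one hydrogen, and its double bond runs to C3, an unsubstituted methylene end. The step as drawn is `C[CH:2]=[N+:6]=[N-:1].CN(C)[CH:8]=[CH2:3]>>CN(C)[C@H:8]1[N:1]=[N:6][C@@H:2](C)[CH2:3]1`. The step drawn here, read from left to right, is a 1,3-dipolar cycloaddition of a diazo compound to an alkene.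

The reacting ends of the diazo compound are C2 and N1, the outer atoms of the three-atom chain C2, N6, N1; those of the alkene are C3 and C8. Two bonds form, and each joins one end of the chain to one end of the alkene. C2-C3 forms between the carbon that carries the methyl group and the methylene end. N1-C8 forms between the terminal nitrogen and the carbon that carries the dimethylamino group. C2-N6 drops to a single bond, and C3-C8 drops to a single bond. Between N1 and N6 the drawing shows a double bond on both sides of the arrow. What is new in `C[C@H:2]1[CH2:3][C@@H:8](N(C)C)[N:1]=[N:6]1` is a five-membered ring of C2, C3, C8, N1 and N6, uncharged as drawn, with a stereocentre at C2 and another at C8. C2 now bears the methyl group, a hydrogen, N6 and C3; C8 bears the dimethylamino group, a hydrogen, N1 and C3.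

In this class two molecules meet at the saddle point; level, geometries and harmonic frequencies: B3LYP-D3(BJ)/def2-SVP, gas phase; both barriers count from the separated molecules. Zero-point energy is what a molecule's vibrations keep at absolute zero; a barrier takes in its change from starting point to saddle point. A correction of +1.6 kcal/mol leads from 13.3 kcal/mol in electronic energy to 14.9 kcal/mol with zero-point energy. In the 641 reactions counted for this class the median correction is +1.6 kcal/mol, four in five from +1.2 kcal/mol to +2.0 kcal/mol. What to try on a further reaction of the class: add 1.6 kcal/mol, allow a margin of 0.4 kcal/mol; at least four cases in five stayed inside that. Here: 14.9 kcal/mol by the sum, 14.9 kcal/mol by the calculation: 0.0 kcal/mol apart, inside the margin.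

How often such an estimate holds was counted on some computed cases of the class; for further cases it may hold less often.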